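`C/[CH:5]=[C:4](/C)[C@@H:9](C)[CH:8]=O`

Question: how high is the barrier for the shift of the formyl carbon C8 from C9 to C5 in `C/C=C(/C)[C@@H](C)C=O`, and what does the saddle point look like?

The forecaster saw the two drawn structures, the list of bonds that change, the level of theory and the medium. It saw no number of the calculation. The labelled reaction is `C/[CH:5]=[C:4](/C)[C@@H:9](C)[CH:8]=O>>C[C@@H:5]([CH:8]=O)/[C:4](C)=[CH:9]/C`. In the reactant the aldehyde carbon C8 is bonded to C9, C9 is bonded to C4, and C4 carries a methyl group and a double bond to C5. In the product C8 is bonded to C5. Between the two pictures C9-C8 breaks and C8-C5 forms, while C4-C5 drops to a single bond and C9-C4 rises to a double bond. The reacting atoms C8, C9, C4 and C5 make up a ring of four atoms at the transition state. C5 and C9 each bear one methyl group and one hydrogen, and the product `C/C=C(\C)[C@@H](C)C=O` has the same constitution as the reactant.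

The forecaster reasoned that the migrating carbon merely exchanges one terminus of the three-carbon unit for the other, so that the two sides should lie close in energy. From this it inferred that the transition state should be almost symmetric, with both changing bonds to C8 stretched and roughly equal. It concluded that the transition state would be central. On the barrier, the forecaster argued that a carbon bridging the two termini in a four-membered array has no comfortable orbital arrangement. The carbonyl group was thought to relieve this only in part. The forecaster held that the methyl groups would somewhat stabilise the partly radical allyl character. It therefore expected a thermally difficult shift.

Now the geometry. The calculation gives for the saddle point C8-C5 at 2.03 Å and C9-C8 at 2.03 Å at the transition state. For what follows, the bond orders are of Wiberg's kind, in the IAO basis and the charges are IAO charges, at B3LYP-D3(BJ)/def2-SVP on the data set's geometries. The two bonds to the migrating carbon appear as C8-C5 with a bond order of 0.45 at the transition state and C9-C8 with a bond order of 0.44. In the three-carbon unit the calculation gives C9-C4 with a bond order of 1.27 and C4-C5 with a bond order of 1.24. On how far each bond to C8 has come: C8-C5 stands at 45% of its change in bond order, and C9-C8 stands at 55% of its change in bond order. The calculation also gives a synchronicity of 0.90 at the transition state.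

Now the energies, and their convention: barriers are counted from the reactant as the data set optimised it on its own; unless something else is named they are given in electronic energy, in the gas phase, at B3LYP-D3/TZVP. The energies are the RGD1 data set's own, at B3LYP-D3/TZVP; the set assigned the saddle point to this reaction with a trained classifier and reports no path followed from it at a DFT level; bond orders and charges are ours, at B3LYP-D3(BJ)/def2-SVP on the data set's geometries. The calculation gives a barrier of 57.3 kcal/mol in electronic energy at B3LYP-D3/TZVP in the gas phase (above the reactant as the data set optimised it on its own). Between the two sides it gives a reaction energy of -0.2 kcal/mol in electronic energy at B3LYP-D3/TZVP in the gas phase (between the molecules of the two sides, each as the data set optimised it on its own). For the back reaction it gives a reverse barrier of 57.5 kcal/mol in electronic energy at B3LYP-D3/TZVP in the gas phase (above the product as the data set optimised it on its own).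

The verdicts, item by item. On the forming bond: the blind forecast of 2.12 Å for C8-C5 at the transition state came out 0.09 Å too long, which counts as a hit. On the breaking bond: the forecast of 2.12 Å for C9-C8 came out 0.09 Å too long, which counts as a hit. On the position of the saddle point: the blind forecast that the transition state would be central holds: the transition state is central. On the height: the blind forecast of 45.0 kcal/mol for the barrier in electronic energy at B3LYP-D3/TZVP in the gas phase (above the reactant as the data set optimised it on its own) came out 12.3 kcal/mol too low.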